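The ring `O=c1o[cH:9][cH:8][cH:2][c:3]1F` has a fluorine and the lactone carbonyl on C3, and the ring oxygen and a hydrogen on C9. C2 and C8, which lie between those two carbons, each carry one hydrogen. In acetylene, `[CH:1]#[CH:7]`, C1 and C7 each carry one hydrogen as well.

Which bonds change? The reaction as drawn is `O=c1o[cH:9][cH:8][cH:2][c:3]1F.[CH:1]#[CH:7]>>O=C1O[C@H:9]2[CH:8]=[CH:2][C@:3]1(F)[CH:1]=[CH:7]2`. Two bonds form, C3-C1 and C9-C7. C2-C8 rises to a double bond, C2-C3 and C8-C9 drop to single bonds, and C1-C7 drops to a double bond. The lactone stays as a bridge between C3 and C9.

What differs between the two reactions? One group, on C7. The hydrogen member has a hydrogen there, and the 2-pyridyl member has a 2-pyridyl group, as in `c1ccc([C:7]#[CH:1])nc1`. C7 is one end of the new bond C9-C7. The group therefore sits directly on a reacting atom.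

What should this group do to the barrier? The forecaster reasoned that bare acetylene would be a poor partner. It reasoned that nothing on that molecule could share the charge or unpaired character of the new bonds. The forecaster argued that a 2-pyridyl group on C7 would extend the conjugated system and let C7 share that character. It also argued that the ring would lower the accepting orbital of the alkyne. It expected the 2-pyridyl member to have the lower barrier, and it guessed how wide the gap would be.

Barriers are counted from the separated molecules; unless something else is named they are given in electronic energy, in the gas phase, at ωB97M-V/def2-TZVP//B3LYP-D3(BJ)/def2-SVP. As to the order of the two members, the blind forecast that the 2-pyridyl member would have the lower barrier holds: the barrier in electronic energy above the separated molecules at ωB97M-V/def2-TZVP//B3LYP-D3(BJ)/def2-SVP in the gas phase for the 2-pyridyl member, 18.3 kcal/mol, is lower than that for the hydrogen member, 21.3 kcal/mol. The blind forecast of 2.5 kcal/mol for the gap by which the 2-pyridyl member would lie below the other, both barriers taken in electronic energy above the separated molecules at ωB97M-V/def2-TZVP//B3LYP-D3(BJ)/def2-SVP in the gas phase, came out 0.5 kcal/mol too small, which counts as a hit. In the calculation, the barrier in electronic energy above the separated molecules at ωB97M-V/def2-TZVP//B3LYP-D3(BJ)/def2-SVP in the gas phase of the 2-pyridyl member lies 3.0 kcal/mol below that of the hydrogen member.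

What do the two transition states look like? For this comparison, the charges are IAO charges and the bond orders are of Wiberg's kind, in the IAO basis, at B3LYP-D3(BJ)/def2-SVP. The transition state is early in both members. The bonds to ask about are C9-C7, at the changed carbon, and then C3-C1. At the transition state of the hydrogen member, C9-C7 and C3-C1 are about equally far along, and C9-C7 and C3-C1 are about equally far along at the transition state of the 2-pyridyl member. The two members are about the same in the share of its change in bond order that C3-C1 has made, the share of its change in bond order that C9-C7 has made, the charge on C3, the charge on C9 and the charge on C1, all at the transition state.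

What about the changed carbon itself? There, the charge on C7 at the transition state of the hydrogen member, -0.20 e, is more negative than that at the transition state of the 2-pyridyl member, -0.05 e.

Where does the step end? The reaction energy in electronic energy between the separate, relaxed molecules of the two sides at ωB97M-V/def2-TZVP//B3LYP-D3(BJ)/def2-SVP in the gas phase for the hydrogen member, -40.9 kcal/mol, is higher than that for the 2-pyridyl member, -44.4 kcal/mol.

What remains is the pair of barriers at the level of the geometries. For that pair, the barrier in electronic energy above the separated molecules at B3LYP-D3(BJ)/def2-SVP in the gas phase for the hydrogen member, 17.4 kcal/mol, is higher than that for the 2-pyridyl member, 13.5 kcal/mol.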